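`C[Si:3](C)(C)[C:5](c1cccc(C#N)c1)=[O:6]>>C[Si:3](C)(C)[O:6][C:5]c1cccc(C#N)c1`

`CC(C)[C:5](=[O:6])[Si:3](C)(C)C>>CC(C)[C:5][O:6][Si:3](C)(C)C`

As drawn, from left to right, either reaction is a 1,2-shift of silicon from carbon to oxygen in an acylsilane.

What stays the same in both reactions is the reacting unit. Each reactant holds a trimethylsilyl group whose silicon, Si3, is bonded directly to the carbonyl carbon C5, and C5 is joined to the oxygen O6 by a double bond. In the 3-cyanophenyl member and the isopropyl member alike, Si3-O6 forms, Si3-C5 breaks, and C5-O6 drops to a single bond. The one group that is changed is the remaining substituent on C5, and it sits directly on that reacting atom, which belongs to the breaking bond. In the 3-cyanophenyl member this group is a benzene ring, joined to C5 through one ring carbon and bearing a cyano group at the position meta to that carbon; the ring separates the cyano group from the reacting atoms. In the isopropyl member it is a saturated carbon, joined to C5 and bearing two methyl groups and one hydrogen. Each product is a siloxycarbene: O6 bridges Si3 and C5, and C5 is drawn with two neighbours, O6 and the group that differs between the members.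

The level B3LYP-D3(BJ)/def2-SVP and the gas phase apply to every barrier here; a barrier means, for both members, the height above the reactant at its lowest located minimum; no structure is optimised anew for the other kind of energy: geometries and harmonic frequencies are those of B3LYP-D3(BJ)/def2-SVP; at 1.0 kcal/mol or less a gap counts as too close to call; to get the zero-point-corrected energy, the harmonic vibrations' zero-point energy is added to the electronic energy.

In electronic energy one finds a barrier of 36.2 kcal/mol for the 3-cyanophenyl member and of 37.6 kcal/mol for the isopropyl member, a gap of 1.4 kcal/mol with the 3-cyanophenyl member as the lower.

For the 3-cyanophenyl member the barrier in the zero-point-corrected energy is 35.1 kcal/mol, for the isopropyl member it is 36.4 kcal/mol; the 3-cyanophenyl member's is the lower by 1.3 kcal/mol.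

The change from electronic energy to the zero-point-corrected energy moves the 3-cyanophenyl member's barrier by -1.1 kcal/mol and the isopropyl member's by -1.2 kcal/mol; taken as the isopropyl member's barrier less the 3-cyanophenyl member's, the gap is +1.4 kcal/mol in electronic energy and +1.3 kcal/mol in the zero-point-corrected energy, a move of 0.1 kcal/mol.

Taking the counted pairs of the class together, 98 pairs of 80 reactions, 1.0 kcal/mol is the median size of a barrier's move and 0.1 kcal/mol that of a gap's; eight of ten gaps move by 0.2 kcal/mol or less; of the 60 pairs whose gap is called in electronic energy, the order in the zero-point-corrected energy is the same in 59, the reverse in none and too close to call in 1; the count takes in this pair too.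

Turning to a further pair of the class, the gap in electronic energy carries over to the zero-point-corrected energy as it is, within 0.2 kcal/mol in eight cases of ten; a barrier by itself moves by 1.0 kcal/mol in the median, at least twice as far as a gap (0.1 kcal/mol); these numbers are on the change of the kind of energy alone, not on how true the harmonic treatment is.

This pair's gap moves by 0.1 kcal/mol, within the allowance of 0.2 kcal/mol; the order of the two holds, with the 3-cyanophenyl member the lower in electronic energy as in the zero-point-corrected energy.

How often such an estimate holds was counted on some computed cases of the class; for further cases it may hold less often.

B3LYP-D3(BJ)/def2-SVP puts the electronic barriers too high: on the same geometries ωB97M-V/def2-TZVP gives 29.5 kcal/mol for the 3-cyanophenyl member and 30.2 kcal/mol for the isopropyl member.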